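The question is which of the two possible shifts of the trimethylsilyl group around a furyl-substituted cyclopentadiene ring has the lower barrier, and how the two transition states compare.

The reactant as drawn is `C[Si:5](C)(C)[C@@H:4]1[CH:2]=[CH:8][CH:9]=[C:3]1c1ccco1`. The ring has five carbon atoms. Silicon, Si5, sits on the saturated ring carbon C4, which also keeps one hydrogen. C4 has two ring neighbours. C2 carries only a hydrogen and is doubly bonded to C8. C3 carries the furyl group and is doubly bonded to C9. C8 and C9 are joined by a single bond.

Silicon can therefore leave C4 in two directions, and Si5-C4 breaks on both paths. The fork lies in the terminus that receives the silyl group.

Path 2 is the step `C[Si:5](C)(C)[C@@H:4]1[CH:2]=[CH:8][CH:9]=[C:3]1c1ccco1>>C[Si:5](C)(C)[C@:3]1(c2ccco2)[CH:4]=[CH:2][CH:8]=[CH:9]1`. Here Si5-C3 forms. C4-C2 and C9-C8 rise to double bonds, and C3-C9 and C8-C2 drop to single bonds. C3 ends up as a saturated ring carbon that bears both silicon and the furyl group.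

Path 1 is the step `C[Si:5](C)(C)[C@H:4]1[CH:2]=[CH:8][CH:9]=[C:3]1c1ccco1>>C[Si:5](C)(C)[C@@H:2]1[CH:4]=[C:3](c2ccco2)[CH:9]=[CH:8]1`. Here Si5-C2 forms. C4-C3 and C8-C9 rise to double bonds, and C2-C8 and C9-C3 drop to single bonds. C2 ends up bearing silicon and one hydrogen, and the furyl group stays on C3, now doubly bonded to C4. The reactants drawn for the two paths are mirror images, but either enantiomer can take either path.

From the structures one would expect the two paths to differ at the terminus. The forecaster reasoned that silicon would meet no obstacle at the plain methine carbon C2. It reasoned that the furyl ring would stay conjugated with the diene on path 1. The forecaster expected a penalty on path 2 at C3. It thought that the silyl group would press against the furyl ring there, and that the furyl ring would lose its conjugation with the diene. It expected part of this penalty to be felt already at the transition state. The forecaster judged that the furyl group would give too little electronic help at C3 to outweigh the penalty. The forecaster expected that path 1 would have the lower barrier, and it guessed a size for the gap.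

Energies are given in electronic energy at ωB97M-V/def2-TZVP//B3LYP-D3(BJ)/def2-SVP in the gas phase, unless something else is named, and a barrier is counted from the reactant at its lowest located minimum.

On the order of the two barriers, the blind forecast that path 1 would have the lower barrier holds: the barrier in electronic energy above the reactant at its lowest located minimum at ωB97M-V/def2-TZVP//B3LYP-D3(BJ)/def2-SVP in the gas phase on path 1, 13.8 kcal/mol, is lower than that on path 2, 15.4 kcal/mol.

The blind forecast of 3.0 kcal/mol for the gap by which path 1 would lie below the other, both barriers taken in electronic energy above the reactant at its lowest located minimum at ωB97M-V/def2-TZVP//B3LYP-D3(BJ)/def2-SVP in the gas phase, came out 1.4 kcal/mol too large, which counts as a hit.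

The barrier in electronic energy above the reactant at its lowest located minimum at ωB97M-V/def2-TZVP//B3LYP-D3(BJ)/def2-SVP in the gas phase of path 1 lies 1.6 kcal/mol below that of path 2, and path 1 is favoured over path 2, of the paths computed.

Next come the two transition states themselves, and how far each bond has travelled on the way to them. Bond orders are Wiberg bond orders in the IAO basis, at B3LYP-D3(BJ)/def2-SVP.

The new bond to silicon is the one that differs between the paths. For this bond, Si5-C3 stands at 49% of its change in bond order at the transition state of path 2, and Si5-C2 stands at 50% of its change in bond order at the transition state of path 1.

The bond that silicon leaves enters the picture on path 1, where Si5-C4 and Si5-C2 are about equally far along at the transition state of path 1.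

Along the reaction coordinate as a whole, the transition state is central in both paths.

Three further measures of the two saddle points can be set beside each other, and the two paths are about the same in the mean share of their change in bond order that the two forming and breaking bonds have made, the share of its change in bond order that Si5-C4 has made and the synchronicity, all at the transition state.

The two sides of each step can be compared as well, from the reactant to the product with silicon on its new carbon: the reaction energy in electronic energy between the separate, relaxed molecules of the two sides at ωB97M-V/def2-TZVP//B3LYP-D3(BJ)/def2-SVP in the gas phase on path 1, 1.1 kcal/mol, is lower than that on path 2, 5.3 kcal/mol.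

The closing comparison takes the same two transition states once more: the barrier in electronic energy above the reactant at its lowest located minimum at B3LYP-D3(BJ)/def2-SVP in the gas phase on path 1, 15.4 kcal/mol, is lower than that on path 2, 17.4 kcal/mol.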